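Start with what sits on the reacting atoms in the drawing: a ketene with a methylthio group on one end, and an aldehyde with a methyl carbonate in its side chain, `CS[CH:9]=[C:3]=O.COC(=O)OC[CH:6]=[O:5]>>COC(=O)OC[C@@H:6]1[C@H:9](SC)[C:3](=O)[O:5]1`. As drawn, from left to right, this step is a [2+2] cycloaddition of a ketene with a carbonyl compound to a beta-lactone.

Take the ketene. C9, its substituted end, carries one hydrogen and the sulfur of the methylthio group, and it is doubly bonded to C3. C3 is the middle carbon of the ketene: it has a double bond to C9 on one side and a double bond to its own oxygen on the other, and it carries no substituent.

In the aldehyde, the reacting pair is C6 and O5, joined by a double bond. C6 carries one hydrogen and a methylene group, and that methylene is tied through an oxygen to the methyl carbonate. The carbonate and the methylthio group are both drawn unchanged on the two sides of the reaction.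

Two bonds form in this step. C9-C6 joins the substituted end of the ketene to the aldehyde carbon, and C3-O5 joins the middle carbon of the ketene to the aldehyde oxygen. C9-C3 drops to a single bond, and C6-O5 drops to a single bond.

What is new in the product is a four-membered ring of C6, C9, C3 and O5, with C3 as a ring carbonyl carbon. C6 and C9 are stereocentres, each drawn with a set configuration.

On geometries from B3LYP-D3(BJ)/def2-SVP throughout: electronic energies in the gas phase, with barriers from the separated molecules. This step's barrier reads 15.5 kcal/mol at B3LYP-D3(BJ)/def2-SVP and 23.4 kcal/mol at ωB97M-V/def2-TZVP, a move by +7.9 kcal/mol. Over 357 steps of the class, computed alike, that change has a median of +4.8 kcal/mol; its middle eight tenths run from +3.5 kcal/mol to +6.6 kcal/mol: this step lies over the upper end of that span. The barrier at B3LYP-D3(BJ)/def2-SVP with the class's median added came within 1.8 kcal/mol of the barrier at ωB97M-V/def2-TZVP in eight of ten or more of these steps: allow for as much on a next step of the class. For this step the sum is 20.3 kcal/mol and the barrier at ωB97M-V/def2-TZVP 23.4 kcal/mol: 3.1 kcal/mol apart, outside the allowance.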